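`COC(=O)C[C:1]#[N+:9][S-:7].c1cncc([C:8]#[CH:2])c1>>COC(=O)C[c:1]1[n:9][s:7][c:8](-c2cccnc2)[cH:2]1`

`COC(=O)C[C:1]#[N+:9][S-:7].FC(F)[C:8]#[CH:2]>>COC(=O)C[c:1]1[n:9][s:7][c:8](C(F)F)[cH:2]1`

The two reactions drawn here belong to one class: read from left to right, each is a 1,3-dipolar cycloaddition of a nitrile sulfide to an alkyne.

Both the 3-pyridyl member and the difluoromethyl member start from one and the same nitrile sulfide: a methyl ester whose methylene carbon carries C1, with C1 triple-bonded to N9 and N9 bonded to S7. As drawn, N9 bears the positive charge and S7 the negative one. The partner in each member is an alkyne with a hydrogen on its end carbon C2; the other alkyne carbon is C8. In both members two new bonds form, C1-C2 and S7-C8, and no bond breaks. C1 stays joined to N9, and C2 stays joined to C8; each of these pairs is drawn with a triple bond on the left and as a ring bond on the right. The one group that changes stands on C8, an atom that gains a bond to S7. In the 3-pyridyl member it is a pyridine ring, attached at a carbon with one ring carbon between it and the ring nitrogen. In the difluoromethyl member it is a carbon bearing two fluorines and one hydrogen. Each product is an isothiazole, a five-membered ring of three carbons, one nitrogen and one sulfur, with the nitrogen and sulfur bonded to each other. Around that ring, C1 keeps the ester side chain, C2 keeps its hydrogen, and C8 keeps the changed group.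

Both members' barriers are counted from the separated molecules; both media are asked on one set of geometries, optimised in the gas phase; two barriers that lie 1.0 kcal/mol or less apart count as too close to call; the barriers are told in electronic energy, all of them at B3LYP-D3(BJ)/def2-SVP.

The 3-pyridyl member's barrier stands at 4.1 kcal/mol and the difluoromethyl member's at 2.5 kcal/mol in the gas phase: the difluoromethyl member has the lower one, by 1.6 kcal/mol.

For the 3-pyridyl member the barrier in a conductor-like polarizable continuum model of acetonitrile is 8.1 kcal/mol, for the difluoromethyl member it is 6.4 kcal/mol; the gap is 1.7 kcal/mol, and the lower barrier is the difluoromethyl member's.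

Going from the gas phase to the conductor-like model of acetonitrile, the barrier of the 3-pyridyl member moves by +4.0 kcal/mol, that of the difluoromethyl member by +3.9 kcal/mol: the gap (the difluoromethyl member's barrier less the 3-pyridyl member's) goes from -1.6 kcal/mol to -1.7 kcal/mol and so moves by 0.1 kcal/mol.

Taking the counted pairs of the class together, 312 pairs of 247 reactions, the same change of medium moves a barrier by 2.4 kcal/mol in the median and a pair's gap by 0.2 kcal/mol, sizes without sign; eight of ten gaps move by 0.6 kcal/mol or less; where the gap is called in the gas phase, in 99 pairs, the order holds in the conductor-like model of acetonitrile in 75, turns in none and is too close to call in 24; the count holds this pair too.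

When a further pair of the class is taken up, the gap in the conductor-like model of acetonitrile is usually found within 0.6 kcal/mol of the gap in the gas phase; the barriers themselves move at least twice as far: 2.4 kcal/mol in the median against 0.2 kcal/mol; what is counted is how the change of medium carries through a pair, not the error of the continuum model.

The gap of this pair moves by 0.1 kcal/mol, which lies within the 0.6 kcal/mol of eight in ten; the difluoromethyl member has the lower barrier in the gas phase and in the conductor-like model of acetonitrile alike: the order holds.

How often such an estimate holds was counted on some computed cases of the class; for further cases it may hold less often.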